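In `C/[N+:1]([CH2-:8])=[CH:3]\C#N.CC[C:5]#[CH:6]>>CC[C:5]1=[CH:6][C@@H:3](C#N)[N:1](C)[CH2:8]1` two bonds have to be made, C3-C6 and C8-C5, while each bond already present stays in place. The step drawn here, read from left to right, is a 1,3-dipolar cycloaddition of an azomethine ylide to an alkyne. The ylide `[CH2-:8]/[N+:1](C)=[CH:3]/C#N` is a chain of three heavy atoms, C8, N1 and C3, with nitrogen in the middle. As drawn, N1 carries the positive formal charge and a methyl group, and it is joined to C8 by a single bond and to C3 by a double bond. C8 is a methylene end with the negative formal charge. C3, the other end, bears one hydrogen and a cyano group. The alkyne `[CH:6]#[C:5]CC` is a terminal one, with its triple bond between C5 and C6. C6 bears a hydrogen and C5 an ethyl group. The two partners are joined in one orientation: the cyano-bearing C3 bonds to the hydrogen-bearing C6, and the methylene carbon C8 bonds to the ethyl-bearing C5. C6-C5 drops to a double bond. The cyano, methyl and ethyl groups stay on their carbon or nitrogen atoms as spectators of the drawn change. The product `CC[C:5]1=[CH:6][C@@H:3](C#N)[N:1](C)[CH2:8]1` holds a new five-membered ring made up of N1, C3, C6, C5 and C8, and it carries formal charges on no atom. C3 is now a stereocentre, drawn as one configuration, and N1 is a neutral amine nitrogen with three single bonds.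

Electronic energies in the gas phase, barriers from the complex of the two partners; both levels on geometries from B3LYP-D3(BJ)/def2-SVP. The two molecules first bind to a complex that lies 5.6 kcal/mol below them at B3LYP-D3(BJ)/def2-SVP; from the separated molecules the saddle point stands at 1.2 kcal/mol: the barriers here count from the complex, where the climb starts. The depth of the complex is no sharp number here: in a double-zeta basis close partners borrow each other's basis functions, and that lowers both the complex and the transition state by a few kcal/mol against the separated molecules. At B3LYP-D3(BJ)/def2-SVP this step's barrier is 6.8 kcal/mol, at B3LYP-D3(BJ)/def2-TZVP 8.1 kcal/mol: a move by +1.3 kcal/mol. For that change the class's median is +0.9 kcal/mol over 137 steps computed alike; eight of ten lie between +0.2 kcal/mol and +1.4 kcal/mol; this step lies inside that span. A next step of this class computed alike: its barrier at B3LYP-D3(BJ)/def2-SVP plus the class's median, give or take 0.7 kcal/mol, is what to expect at B3LYP-D3(BJ)/def2-TZVP: it held in eight of ten or more of these steps. For this step too the sum came within the allowance: 7.7 kcal/mol, 0.4 kcal/mol from its barrier at B3LYP-D3(BJ)/def2-TZVP; with nothing added the two barriers lie 1.3 kcal/mol apart; this step is one of the 137 steps counted.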